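`C[C:2]#[N+:8][CH-:6][C:9](Oc1ccccc1)=[CH2:4]`

On the reacting atoms of this step sit a methyl group at C2, a single hydrogen at C6, a phenoxy group, joined through its oxygen, at C9 and two hydrogens at C4, as the drawing shows: `C[C:2]#[N+:8][CH-:6][C:9](Oc1ccccc1)=[CH2:4]>>C[C:2]1=[N:8][CH:6]=[C:9](Oc2ccccc2)[CH2:4]1`.

As drawn, from left to right, this step is a 1,5-electrocyclisation of a C-vinyl nitrile ylide.

The reactant `[CH2:4]=[C:9]([CH-:6][N+:8]#[C:2]C)Oc1ccccc1` is an open chain that runs C2, N8, C6, C9, C4. It carries two formal charges, plus on N8 and minus on C6, and C2 and N8 are joined by a triple bond. C9-C4 is a double bond, with C4 as a methylene end. The product `C[C:2]1=[N:8][CH:6]=[C:9](Oc2ccccc2)[CH2:4]1` is neutral, a five-membered ring of four carbons and one nitrogen. One molecule stands on each side, so the ring closes within the chain. The one new bond is C2-C4, and it closes the ring. No bond is gone outright as drawn: C2-N8 is a double bond on the product side, C9-C4 drops to a single bond, and C6-C9 rises to a double bond. C2 now has three partners, its methyl carbon, N8 and C4.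

One set of geometries, optimised at B3LYP-D3(BJ)/def2-SVP, serves both levels; by reaction energy is meant the difference between the reactant and the product, each at its lowest located minimum; the energies are electronic, in the gas phase. The reaction energy of this step is -43.7 kcal/mol at M06-2X/def2-TZVP, -47.1 kcal/mol at ωB97M-V/def2-TZVP; that is a shift of -3.4 kcal/mol. In this class, with 99 steps counted, the median shift is -3.9 kcal/mol and eight of ten fall between -4.2 kcal/mol and -3.2 kcal/mol; this step is among those counted and lies inside that span. For a further step of this class, the class's rule gives its reaction energy at ωB97M-V/def2-TZVP as the one at M06-2X/def2-TZVP less 3.9 kcal/mol, with a margin of 0.7 kcal/mol (how far the span above reaches from its median); such a margin covers the move from one level to the other and says nothing of the error left at the second. Applied to this step, the rule turns -43.7 kcal/mol into -47.6 kcal/mol (less 3.9 kcal/mol); the value computed at ωB97M-V/def2-TZVP is -47.1 kcal/mol; the difference, 0.5 kcal/mol, is inside the margin.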